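I start with the drawing: `CC(C)(C)/[CH:7]=[N+:1](/C)[O-:3].CO[C:6]#[CH:9]>>CO[C:6]1=[CH:9][O:3][N:1](C)[C@H:7]1C(C)(C)C`. I read the left side. C7 carries a hydrogen and a tert-butyl group, and it is double-bonded to N1. N1 carries a methyl group and O3. N1 holds the positive formal charge, and O3 holds the negative one. Now the second molecule. C6 carries a methoxy group, C9 carries a hydrogen, and a triple bond joins the two.

Now the right side. C7 is bonded to C6, and O3 is bonded to C9. So two bonds form: C7-C6 and O3-C9. C7-N1 drops to a single bond. C6-C9 is drawn as a double bond there. The atoms C6, C9, O3, N1 and C7 make a ring of five in the product. The methoxy group stays on C6, and the tert-butyl group stays on C7.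

The step drawn here, read from left to right, is a 1,3-dipolar cycloaddition of a nitrone to an alkyne.

At the saddle point the reacting atoms form a ring of five atoms. The calculation locates that saddle point and the minima on both sides at B3LYP-D3(BJ)/def2-SVP, in the gas phase. Every other level I use is a single point on those structures. So my questions are plain. How high is the barrier at each level? What does each change of level do to that number? Where does the reaction energy lie? I leave these open and take them one at a time.

Unless something else is named, barriers are counted from the separated molecules and given in electronic energy, in the gas phase, at B3LYP-D3(BJ)/def2-SVP.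

I take the shifts now, one functional after another. My first stop is B3LYP/6-31G(d). With B3LYP-D3(BJ)/def2-SVP as the reference, B3LYP/6-31G(d)//B3LYP-D3(BJ)/def2-SVP gives a barrier, counted from the separated molecules, that is 7.3 kcal/mol higher, in electronic energy in the gas phase. The dispersion term is a question of its own, and I ask it on the reference basis set. At B3LYP-D3(BJ)/def2-SVP, in electronic energy, the D3(BJ) dispersion term lowers the barrier, counted from the separated molecules, by 8.2 kcal/mol. Now I keep the dispersion term and change the basis set. With B3LYP-D3(BJ)/def2-SVP as the reference, B3LYP-D3(BJ)/6-31G(d)//B3LYP-D3(BJ)/def2-SVP moves the barrier, counted from the separated molecules, by no more than 0.9 kcal/mol, in electronic energy in the gas phase: the two values count as about the same. Another basis set, with the dispersion term still in place, comes next. With B3LYP-D3(BJ)/def2-SVP as the reference, B3LYP-D3(BJ)/def2-TZVP//B3LYP-D3(BJ)/def2-SVP gives a barrier, counted from the separated molecules, that is 5.2 kcal/mol higher, in electronic energy in the gas phase. One shift remains. With B3LYP-D3(BJ)/def2-SVP as the reference, ωB97X-D/6-311+G(d,p)//B3LYP-D3(BJ)/def2-SVP gives a barrier, counted from the separated molecules, that is 5.9 kcal/mol higher, in electronic energy in the gas phase.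

With the shifts in hand, I write down the barriers themselves. One set of structures, the saddle point and the minima on both sides as optimised at B3LYP-D3(BJ)/def2-SVP, gives a barrier in electronic energy above the separated molecules in the gas phase of 11.8 kcal/mol at B3LYP-D3(BJ)/def2-SVP, 19.1 kcal/mol at B3LYP/6-31G(d), 20.0 kcal/mol at B3LYP/def2-SVP, 10.9 kcal/mol at B3LYP-D3(BJ)/6-31G(d), 17.0 kcal/mol at B3LYP-D3(BJ)/def2-TZVP and 17.7 kcal/mol at ωB97X-D/6-311+G(d,p).

The right side still has to be weighed against the left. What does the reaction energy come to at each level? I begin with a reaction energy of -54.7 kcal/mol between the separate, relaxed molecules of the two sides, in electronic energy at B3LYP-D3(BJ)/def2-SVP in the gas phase. Next comes a reaction energy of -48.9 kcal/mol between the separate, relaxed molecules of the two sides, in electronic energy at B3LYP/6-31G(d)//B3LYP-D3(BJ)/def2-SVP in the gas phase. Then I write down a reaction energy of -46.7 kcal/mol between the separate, relaxed molecules of the two sides, in electronic energy at B3LYP/def2-SVP//B3LYP-D3(BJ)/def2-SVP in the gas phase. The following entry is a reaction energy of -56.9 kcal/mol between the separate, relaxed molecules of the two sides, in electronic energy at B3LYP-D3(BJ)/6-31G(d)//B3LYP-D3(BJ)/def2-SVP in the gas phase. After that I have a reaction energy of -46.8 kcal/mol between the separate, relaxed molecules of the two sides, in electronic energy at B3LYP-D3(BJ)/def2-TZVP//B3LYP-D3(BJ)/def2-SVP in the gas phase. I close with a reaction energy of -53.4 kcal/mol between the separate, relaxed molecules of the two sides, in electronic energy at ωB97X-D/6-311+G(d,p)//B3LYP-D3(BJ)/def2-SVP in the gas phase.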